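Let us put the step on the board: `CCOC(=O)[C:6]#[N+:3][S-:1].C[C:9](C)=[CH:7]OC(F)(F)F>>CCOC(=O)[C:6]1=[N:3][S:1][C:9](C)(C)[C@@H:7]1OC(F)(F)F`. We start with what sits on the reacting atoms. C6 carries the ester group and is triply bonded to N3, and N3 carries S1 at the end of the chain. As drawn, N3 has a formal positive charge and S1 a formal negative charge. In the other molecule, C7 bears one hydrogen and the trifluoromethoxy group, C9 bears two methyl groups, and a double bond joins these two carbons.

The step drawn here, read from left to right, is a 1,3-dipolar cycloaddition of a nitrile sulfide to an alkene.

Partner A is `CCOC(=O)[C:6]#[N+:3][S-:1]`, which bears S1, N3 and C6, and partner B is `C[C:9](C)=[CH:7]OC(F)(F)F`, which bears C7 and C9. Comparing the two sides of the board, we need two new bonds, C6-C7 and S1-C9, and C7-C9 drops to a single bond. C6-N3 is drawn triple on the left and double on the right. The product carries a five-membered ring.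

Before any numbers, what would one expect from these structures? The forecaster reasoned that the ester group would sharpen the electrophilicity of C6. It thought C7 the less hindered carbon, with only hydrogen and the trifluoromethoxy group on it. The sulfur end would meet a carbon flanked by two methyl groups, and the forecaster pictured that large, diffuse atom staying at a distance. The forecaster concluded that C6-C7 should be further along than S1-C9 at the transition state. It expected the carbon-sulfur contact to be clearly the longer of the two, since carbon-sulfur bonds would be long to begin with. The forecaster judged partner A a high-energy dipole, and it reasoned that the mismatched pairing of C6 with C7 and the demand at C9 should raise the barrier somewhat.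

Now to the calculation. For what comes next, by bond order is meant the Wiberg bond order in the IAO basis, by charge the IAO charge, at B3LYP-D3(BJ)/def2-SVP.

How long are the two forming bonds at the saddle point? The optimised structure has C6-C7 at 2.17 Å and S1-C9 at 2.88 Å at the transition state. Concerning C6-C7, the forecast of 2.15 Å for C6-C7 was 0.02 Å too short, which counts as a hit. The forecast of 2.55 Å for S1-C9 was 0.33 Å too short.

How far has each bond come? In bond order, the bond order of S1-C9 at the transition state, 0.22, is smaller than that of C6-C7, 0.31. Counted as progress, C6-C7 has made 32% of its change in bond order at the transition state, and S1-C9 has made 24% of its change in bond order. The blind forecast that C6-C7 would be further along than S1-C9 at the transition state has the numbers leaning in its favour: they put C6-C7 ahead, though not by enough on every measure for a firm call. The two multiple bonds stand at a bond order of 2.11 for C6-N3 at the transition state and a bond order of 1.55 for C7-C9.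

Where does this point lie between the two ends? On average the two forming bonds stand at 28% of their change in bond order, and this is an early transition state. Along the path the bonds change in one stage, with a synchronicity of 0.85 at the transition state.

Which partner gives electrons? Partner B has given up 0.04 e of charge at the transition state, and partner A has taken up 0.04 e of charge at the transition state. The frontier orbitals speak to the same question: the gap from the HOMO of partner A to the LUMO of partner B at B3LYP-D3(BJ)/def2-SVP, 6.7 eV, is larger than the gap from the HOMO of partner B to the LUMO of partner A at B3LYP-D3(BJ)/def2-SVP, 4.4 eV.

How high is the climb? Energies are given in electronic energy at B3LYP-D3(BJ)/def2-TZVP//B3LYP-D3(BJ)/def2-SVP in the gas phase, unless something else is named, and a barrier is counted from the separated molecules. The calculation gives a barrier in electronic energy above the separated molecules at B3LYP-D3(BJ)/def2-TZVP//B3LYP-D3(BJ)/def2-SVP in the gas phase that comes to 8.7 kcal/mol. The blind forecast of 14.0 kcal/mol for the barrier in electronic energy above the separated molecules at B3LYP-D3(BJ)/def2-TZVP//B3LYP-D3(BJ)/def2-SVP in the gas phase was 5.3 kcal/mol too high.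

Where does the step end? It closes with a reaction energy of -41.1 kcal/mol in electronic energy between the separate, relaxed molecules of the two sides at B3LYP-D3(BJ)/def2-TZVP//B3LYP-D3(BJ)/def2-SVP in the gas phase. With the geometries unchanged, a better level, ωB97M-V/def2-TZVP, gives this step a reaction energy of -54.4 kcal/mol.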